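Which bonds have to be made and broken in `C[C:6](=O)[O:7]/[CH:1]=[CH:8]\[CH:3]=[N:2]\c1cc(F)cc(F)c1>>C[C:6](=O)[N:2](c1cc(F)cc(F)c1)/[CH:3]=[CH:8]\[CH:1]=[O:7]`? You have N2-C6 to make and O7-C6 to break. As drawn, from left to right, this step is a 1,5-shift of an acyl group from oxygen to nitrogen.

What do you start from? An enol ester joined to an imine. C6 is the carbonyl carbon of an acetyl group, and in the reactant it is bonded to O7. O7 is bonded to C1, C1 is double-bonded to C8, C8 is single-bonded to C3, and C3 is double-bonded to N2. Across the double bond C8-C1, O7 and C3 are drawn cis. C1, C8 and C3 each carry one hydrogen. N2 carries a phenyl ring with two fluorine atoms, both meta to the ring carbon bonded to N2.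

And what do you end with? One molecule that is both an amide and an aldehyde. N2 now has three carbon partners: C6, C3 and that ring carbon. O7 is the carbonyl oxygen of the aldehyde, and C1 is its carbonyl carbon.

What must happen along the chain between them? C1-O7 rises to a double bond, C8-C1 drops to a single bond, C3-C8 rises to a double bond, and N2-C3 drops to a single bond. Across C3-C8, N2 and C1 are drawn cis.

Nothing was optimised in a solvent model: the gas-phase geometries are kept, and the energy in such a model is computed on them as they are; every barrier is taken from the reactant at its lowest located minimum; barriers are told in electronic energy, at B3LYP-D3(BJ)/def2-SVP. This step's barrier is 13.7 kcal/mol in the gas phase and 13.2 kcal/mol in a conductor-like polarizable continuum model of acetonitrile, and the shift is -0.5 kcal/mol. Across the 155 steps counted in this class, the barrier shifts by a median of -1.8 kcal/mol, in eight of ten steps by -2.9 kcal/mol to -0.5 kcal/mol; this step is one of the counted; it lies at the upper edge of that span. If a further step of this class is in question, its barrier in the gas phase less 1.8 kcal/mol stands for the one in the conductor-like model of acetonitrile, in most cases within 1.3 kcal/mol, the span's greatest distance from the median; the margin speaks of the shift alone and leaves open whether the continuum model is right; more than half of the median shift is margin here (1.3 kcal/mol of 1.8 kcal/mol): the direction carries to a further step, the size much less so. Worked through for this step, 13.7 kcal/mol less 1.8 kcal/mol equals 11.9 kcal/mol; the calculation in the conductor-like model of acetonitrile gives 13.2 kcal/mol, so that 1.3 kcal/mol lies between the two, inside the margin; without the 1.8 kcal/mol of the rule the gap is 0.5 kcal/mol, the smaller of the two: here the 1.8 kcal/mol takes the estimate further off.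

How often such an estimate holds was counted on some computed cases of the class; for further cases it may hold less often.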